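First reaction, as drawn: `C[N:6]([C:11](=O)[OH:4])[CH:12](C)C>>C[CH:12](C)[OH:4].C[N:6]=[C:11]=O`. Start with the named atoms. N6 is a nitrogen with three carbons on it: a methyl group, C11 and C12, and no hydrogen. C11 is a carbonyl carbon sitting on that nitrogen; it bears a doubly bonded oxygen with no label and the hydroxyl oxygen O4. That makes the molecule a carbamic acid. O4 is the hydroxyl oxygen, with its hydrogen on it. C12 is the methine carbon of an isopropyl group: two methyl groups, one hydrogen, and N6 as its fourth neighbour.

Now what changes. C12-N6 breaks. C11-O4 breaks. C12-O4 forms. So O4 leaves its carbonyl carbon and ends on the isopropyl carbon, and it takes its hydrogen along. N6-C11 rises to a double bond. On the right of the arrow stand isopropyl alcohol, with O4 now on C12, and methyl isocyanate, in which C11 has a double bond to N6 and a double bond to the unlabelled oxygen. The changing bonds link C12, N6, C11 and O4 in a cycle, so the reacting atoms form a ring of four atoms at the transition state. The hydrogens sit on the methyl groups, on C12 and on O4, and each stays on the atom that bears it at the start.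

Second reaction, as drawn: `C[C:5]1=[CH:8][NH:9]C(=O)[CH2:10]1>>C[C:5]1=[CH:10]C(=O)[N:9]=[CH:8]1.[H][H]`. Here the molecule is a ring of five atoms: C5, C8, N9, an unlabelled carbonyl carbon, and C10. C5 is the ring carbon with the methyl group on it, and it has a double bond to C8. C8 is a ring carbon with one hydrogen, and it is joined to N9. N9 is the ring nitrogen, bonded to the carbonyl carbon and bearing H9, so the ring is a lactam. C10 is the ring methylene carbon between the carbonyl carbon and C5, and H10 is one of its hydrogens.

The changes, read off the two sides. C10-H10 breaks. N9-H9 breaks. H9-H10 forms, and that new bond is the hydrogen molecule on the right of the arrow. Inside the ring, C5-C10 rises to a double bond, C5-C8 drops to a single bond, and C8-N9 rises to a double bond. The ring itself stays closed, with the same atoms in the same sequence, and the methyl group and the carbonyl group stay where they were. C10 keeps its other hydrogen, and C8 keeps its own.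

Side by side, the drawings share a few things. Each starts with a carbonyl group on a nitrogen, and each nitrogen ends with a double bond to a carbon. After that they part ways. The first reaction starts from an open chain, and heavy atoms change partners: a nitrogen loses a carbon and an oxygen changes carbons. In the second reaction every ring atom keeps its two ring neighbours, and the bonds between them change order. The nitrogen of the first reaction has no hydrogen at either end of the arrow; the nitrogen of the second has one at the start and none at the end.

Put the two drawings next to each other: in the second reaction a hydrogen is among the atoms whose bonds form or break, in the first reaction none is; both start from one molecule and end as more than one; the two are paired because their electronic barriers lie within 5.0 kcal/mol, their heavy atoms within three, they share no molecule and are not of one class. Back to the structures once more: the unlabelled carbonyl oxygen stays on C11 from start to end. In the ring of the second reaction the carbonyl carbon keeps its oxygen as well.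

Each barrier is counted from the minimum at the reactant end of the path; all stand at ωB97M-V/def2-TZVP on geometries from B3LYP-D3(BJ)/def2-SVP in the gas phase. Zero-point and thermal terms come from a frequency calculation at B3LYP-D3(BJ)/def2-SVP, at 298.15 K.

For the first reaction, in kcal/mol: 89.3 in electronic energy, 85.4 with zero-point energy, 85.7 as an enthalpy, 84.8 as a free energy (harmonic, 1 atm), 84.9 as a free energy (low modes after Grimme, 1 M). The second reaction's barrier in kcal/mol: electronic energy 89.9; with zero-point energy 84.1; enthalpy 83.9; free energy (harmonic, 1 atm) 83.8; free energy (low modes after Grimme, 1 M) 84.1.

Moving the standard state from 1 atm to 1 M leaves both free-energy barriers as they are: in each reaction one species goes in and one saddle point comes out. Apart from the standard state, the last step moves the first reaction's barrier by +0.1 and the second's by +0.3 kcal/mol: the low modes' treatment after Grimme.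

In electronic energy and in free energy (low modes after Grimme, 1 M) alike the two barriers lie within 1.0 kcal/mol of each other. Step by step, the first reaction's barrier less the second's changes by +1.9 with zero-point energy, by +0.5 on the way to enthalpy, by -0.8 on the way to free energy and by -0.2 kcal/mol in the last step: together +1.4 kcal/mol, from -0.6 kcal/mol in electronic energy to +0.8 kcal/mol in free energy (low modes after Grimme, 1 M); a plus raises the first reaction's barrier against the second's. Of the four steps zero-point energy moves the gap most; in 81 of every 100 pairs of this kind (a hydrogen at the changing bonds in one reaction alone; both from one molecule to more than one) chosen as this one is, computed alike, in which one step leads at all, the same step leads; the parts of zero-point energy and of the step to free energy have opposite signs. Adding zero-point energy moves the second reaction's barrier by -5.8 and the first reaction's by -3.9 kcal/mol: the second reaction's step is the lower.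

In the ring of the second reaction as drawn, N9-H9 breaks at the ring nitrogen, right beside the carbonyl carbon. Counted off the drawings, the first reaction has eleven bonds to hydrogen at its start and the second seven. Above 2,500 cm-1 the first reaction has eleven modes in the reactant and eleven at the saddle point, the second seven and five; in both the first count equals the number of bonds to hydrogen atoms; C10-H10 and N9-H9, the two bonds to hydrogen that break in the second reaction, stand beside two such modes that are missing at its saddle point; the first reaction has no bond to hydrogen that breaks and keeps every such mode. The modes above 2,500 cm-1 move the first reaction's barrier by -0.4 and the second's by -9.4 kcal/mol: the second reaction's part is the lower; all other modes together move the first's by -3.5 and the second's by +3.6 kcal/mol. The zero-point step is the lower where a hydrogen is among the atoms whose bonds form or break, as in 82 of 100 pairs of this kind; here every pair of the kind is counted, whichever step leads, and only the two zero-point steps are compared. The modes above 2,500 cm-1 are the stretches of the bonds to hydrogen; in the second reaction the two bonds to hydrogen that break have no such stretch at the saddle point, and these stretches' zero-point energy comes off the barrier; of the gap of 9.0 kcal/mol that the modes above 2,500 cm-1 put between the two zero-point steps, all other modes together close 7.1 kcal/mol again.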